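Look at the reaction as drawn and read the groups off its reacting atoms: `CO/[C:1](=[N:8]\C)[N-:5][N+:9]#[C:6]c1ccccc1F>>CO[c:1]1[n:8](C)[c:6](-c2ccccc2F)[n:9][n:5]1`. The step drawn here, read from left to right, is a ring closure of an N-imidoyl nitrile imine to a 4H-1,2,4-triazole. What sits on C1? A methoxy group and two nitrogens: N8, joined by a double bond, and N5, joined by a single bond. N8 carries a methyl group. N5 bears a formal negative charge and is bonded to N9, which bears a formal positive charge. N9 is tied to C6 by a triple bond, and C6 carries a phenyl ring whose fluorine stands on the carbon next to the one bonded to C6. You now have a chain of five atoms: N8, C1, N5, N9, C6. Which new bond does the drawing ask for? C6-N8 forms, joining the two ends of that chain. And what becomes of the bonds in between? Write the product with localised bonds and you can read them off. C1-N8 drops to a single bond. N5-C1 rises to a double bond. C6-N9 drops from a triple to a double bond. N8 ends up with three single bonds, to its methyl group, to C1 and to C6. Where are the formal charges? The product, as drawn, carries none. Its ring has five atoms, three nitrogens and two carbons. The zero of every barrier is the reactant at its lowest located minimum; the level is B3LYP-D3(BJ)/def2-SVP throughout, and the kind of energy is electronic; every structure stays as optimised in the gas phase; a solvent model changes the energy alone. This step has a barrier of 6.0 kcal/mol in the gas phase and one of 7.0 kcal/mol in a conductor-like polarizable continuum model of acetonitrile; that makes a shift of +1.0 kcal/mol. Among the steps counted for the class, 44 in all, eight of ten shifts lie from +0.3 kcal/mol to +1.4 kcal/mol, around a median of +0.9 kcal/mol; this step, itself counted, lies within that span. Turning to a further step of this class, add 0.9 kcal/mol to its barrier in the gas phase to estimate the one in the conductor-like model of acetonitrile; the margin on that is 0.6 kcal/mol (so far does the span reach from its median); no error of a continuum model is in that margin, only the spread of the shift; at 0.6 kcal/mol the margin is over half of the median's 0.9 kcal/mol: the rule says which way the barrier shifts rather than how far. For the step at hand, 6.0 kcal/mol plus 0.9 kcal/mol gives 6.9 kcal/mol; in the conductor-like model of acetonitrile the calculation finds 7.0 kcal/mol; the two lie 0.1 kcal/mol apart, inside the margin; the barrier in the gas phase, left as it is, lies 1.0 kcal/mol from the value computed in the conductor-like model of acetonitrile.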